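An allyl vinyl ether. That was the forecaster's first thought on seeing `[CH2:9]=[CH:8][O:1][C@@H:5]([CH:3]=[CH2:4])Cc1ccccc1`, and I start where it started.

Let me read the drawing myself. O1 is bonded to C5 and to C8. C8 carries a double bond to C9. C5 carries the benzyl group and the vinyl group C3-C4. In the product `[O:1]=[CH:8][CH2:9][CH2:4]/[CH:3]=[CH:5]\Cc1ccccc1` the oxygen is an aldehyde oxygen. So I go round the atoms. C9-C4 forms. O1-C5 breaks. C8-O1 rises to a double bond. C5-C3 rises to a double bond. C9-C8 drops to a single bond. C3-C4 drops to a single bond. The six reacting atoms close a ring of six at the transition state, and its shape is a chair.

Now the forecast, step by step. The forecaster reasoned that no strongly activating group is present. It expected the barrier of an ordinary thermal rearrangement of this kind, shifted only a little by the substituent. The forecaster thought that the benzyl group on C5 would help the carbon-oxygen bond to let go, so the barrier should sit slightly under that of the parent system.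

On geometry, the forecaster pictured a saddle point with some dissociative character. The breaking carbon-oxygen bond should be well stretched there, and the forming carbon-carbon bond should still be long. It reasoned that the benzyl group would push the structure slightly further toward bond breaking.

On position, the forecaster argued that making a carbonyl group from an enol ether should release a good deal of energy. It concluded that the transition state would be early.

That is the forecast. I commit to it and move on to the calculation.

Geometry comes before energy. I take the forming bond. The optimised saddle point has C9-C4 at 2.38 Å at the transition state. For this distance, the forecast of 2.25 Å for C9-C4 is 0.13 Å shorter than the calculated value and counts as a hit. As a reference for where that bond is going, the path shows C9-C4 at 1.54 Å at the product end of the path.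

Then the breaking bond. It starts with O1-C5 at 1.44 Å at the reactant end of the path. The saddle point carries O1-C5 at 1.95 Å at the transition state. The forecast of 1.95 Å for O1-C5 is exactly the calculated value and counts as a hit.

Lengths are one view of the bonds. I want bond orders too, and I need a convention for them: bond orders are Wiberg bond orders in the IAO basis and charges are IAO charges, at B3LYP-D3(BJ)/def2-SVP. The two bonds in question show a bond order of 0.30 for C9-C4 at the transition state and a bond order of 0.40 for O1-C5. The four bonds that only change order come next. On the oxygen side I find a bond order of 1.39 for C8-O1 and a bond order of 1.53 for C9-C8. On the allyl side I find a bond order of 1.34 for C5-C3 and a bond order of 1.57 for C3-C4.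

How far along is each bond? In the calculation, C9-C4 has covered 30% of the way to its product bond order. For its partner, O1-C5 has covered 56% of the way to its product bond order. I also note that on average the two forming and breaking bonds stand at 43% of their change in bond order. The computed structure has a synchronicity of 0.70 at the transition state. And the path has a single stage.

Where does the saddle point sit on the way from reactant to product? The blind forecast that the transition state would be early does not hold: the saddle point is central.

Now the energies. I fix the convention before I quote any: energies are given in electronic energy at ωB97M-V/def2-TZVP//B3LYP-D3(BJ)/def2-SVP in the gas phase, unless something else is named, and a barrier is counted from the reactant at its lowest located minimum. I look at the reaction energy, and the calculation returns a -17.3 kcal/mol reaction energy in electronic energy between the separate, relaxed molecules of the two sides at ωB97M-V/def2-TZVP//B3LYP-D3(BJ)/def2-SVP in the gas phase.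

How does the height of the climb depend on the functional? I check two of them. One gives a barrier in electronic energy above the reactant at its lowest located minimum at B3LYP-D3(BJ)/def2-SVP in the gas phase that comes to 27.3 kcal/mol. Another gives a barrier in electronic energy above the reactant at its lowest located minimum at M06-2X/6-31G(d)//B3LYP-D3(BJ)/def2-SVP in the gas phase that comes to 33.6 kcal/mol.

What does a continuum around the molecule do? For the polar medium, going from the gas phase to the SMD (solvation model based on density) continuum model of acetonitrile at B3LYP-D3(BJ)/def2-SVP, in electronic energy, lowers the barrier, counted from the reactant at its lowest located minimum, by 1.6 kcal/mol.

Last comes the number the forecast was aimed at. The saddle point stands at a barrier in electronic energy above the reactant at its lowest located minimum at ωB97M-V/def2-TZVP//B3LYP-D3(BJ)/def2-SVP in the gas phase that comes to 33.3 kcal/mol. Against that value, the blind forecast of 27.0 kcal/mol for the barrier in electronic energy above the reactant at its lowest located minimum at ωB97M-V/def2-TZVP//B3LYP-D3(BJ)/def2-SVP in the gas phase lies 6.3 kcal/mol under the calculated value.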